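The forecaster thought first of a four-centre fragmentation when it saw the reactant `[H]/N=[C:1](/[NH2:4])[C@:7](C)(N)[C:6]#N` beside the two products `C[C:7](N)=[C:1]=N` and `N#[C:6][NH2:4]`. As drawn, the amino nitrogen N4 sits on the amidine carbon C1, and C1 is bonded to C7, which carries a methyl group, an amino group and the cyano carbon C6. In the products N4 is bonded to C6, so N4-C6 forms, while C7-C6 breaks and C1-N4 breaks. The drawn products also show that C7-C1 rises to a double bond.

The forecaster reasoned that a ring this small should be costly, since overlap for handing the nitrogen from the amidine carbon to the nitrile carbon would be poor. It reasoned further that two sigma bonds would have to be weakened at once. Against this price the forecaster argued that the amino group on C7 would push electron density into the breaking carbon-carbon bond and would support the growing double bond. The forecaster judged that the imino nitrogen on C1 would take up density as the amino nitrogen departs. The nitrile carbon was thought to be a good acceptor for the lone pair of N4. The barrier was expected to lie in the range that the forecaster associated with four-centre reorganisations, and these groups were expected to reduce it somewhat. On geometry, the forecaster expected both breaking bonds to be stretched at the transition state. It reasoned that the carbon-carbon bond would be stretched further than the carbon-nitrogen bond, because it thought that bond the weaker one and the one on which the amino push would act. The transition state itself was expected to be central.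

The energies are electronic energies at B3LYP-D3/TZVP in the gas phase, each side as the set optimised it, each molecule on its own: the energies and the saddle point come from the RGD1 data set, which assigned the saddle point to this reaction with a trained classifier and reports no path followed from it at a DFT level. Ours are the bond orders (Wiberg, IAO basis) and the IAO charges, at B3LYP-D3(BJ)/def2-SVP on the set's geometries.

The geometry of the saddle point is taken up bond by bond, beginning with the carbon-carbon bond. The optimised structure has C7-C6 measuring 1.63 Å at the transition state. For this distance, the forecast of 2.05 Å for C7-C6 was 0.42 Å too long. The carbon-nitrogen bond of the amidine comes next, and the same structure shows C1-N4 measuring 2.12 Å. The forecast of 1.95 Å for C1-N4 was 0.17 Å too short. The new contact between the amino nitrogen and the cyano carbon appears with N4-C6 measuring 1.50 Å.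

Bond orders describe the same picture in another measure. On the two breaking bonds, the bond order of C7-C6 at the transition state, 0.73, is larger than that of C1-N4, 0.35. The forming bond carries a bond order of 0.85 for N4-C6 at the transition state, and the bond between the two carbons that remain joined has a bond order of 1.05 for C7-C1. Expressed as shares of the change between reactant and products, N4-C6 stands at 69% of its change in bond order, and C1-N4 stands at 68% of its change in bond order. By contrast, C7-C6 stands at 28% of its change in bond order. The unevenness among the three is summarised by a synchronicity of 0.75 at the transition state. What these figures establish concerns the one structure at the saddle point only.

The energies remain. For the step as written the calculation gives a reaction energy that comes to 37.0 kcal/mol. The back reaction has a reverse barrier of 45.0 kcal/mol above the separate products. In the forward direction the saddle point stands at a barrier above the reactant that comes to 82.0 kcal/mol. On this quantity, the blind forecast of 44.0 kcal/mol for the barrier was 38.0 kcal/mol too low.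

The position of the saddle point between the two sides is the last item: on average the three forming and breaking bonds stand at 55% of their change in bond order at the transition state. The blind forecast that the transition state would be central holds: the saddle point is central.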